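`CC[S@@:4](=O)c1ccccc1F.C[C:3](=[O:6])[O:2][OH:9]`

How high is the barrier of the step below, and what number does each kind of energy assign to one and the same saddle point?

S4 carries an ethyl group, an oxygen and a phenyl ring with a fluorine on the carbon next to the point of attachment. On the other side, O9 is the terminal peroxide oxygen: it bears H9 and is bonded to O2, and O2 sits on C3, which also carries a methyl group and the carbonyl oxygen O6. The step as drawn is `CC[S@@:4](=O)c1ccccc1F.C[C:3](=[O:6])[O:2][OH:9]>>CC[S@@:4](=O)(c1ccccc1F)=[O:9].C[C:3]([OH:6])=[O:2]`. As drawn, from left to right, this step is an oxidation of a sulfoxide to a sulfone by a peracid. Two bonds form, S4-O9 and H9-O6, and two break, O9-H9 and O9-O2. O2-C3 rises to a double bond, and C3-O6 drops to a single bond.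

The forecaster pictured the sulfur lone pair attacking O9 while the O9-O2 bond broke. It reasoned that the oxygen already on S4 would leave that lone pair less available. It thought that the aryl ring with its fluorine would lower the nucleophilicity of S4 further. The forecaster assumed that the ethyl group would donate modestly. The forecaster judged that the weak oxygen-oxygen bond would make the peracid a strong oxygen donor. For the reaction energy the forecaster reasoned that trading this weak bond for a strong sulfur-oxygen bond would dominate the bookkeeping. It expected the oxygen-hydrogen bonds broken and formed to be comparable and the carboxylic acid to be better stabilised than the peracid. The conversion should therefore run downhill.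

For the calculation, energies are given in electronic energy at ωB97M-V/def2-TZVP//B3LYP-D3(BJ)/def2-SVP in the gas phase, unless something else is named, and a barrier is counted from the separated molecules. Counted this way, the calculation gives a 21.1 kcal/mol barrier in electronic energy above the separated molecules at ωB97M-V/def2-TZVP//B3LYP-D3(BJ)/def2-SVP in the gas phase. The blind forecast of 17.0 kcal/mol for the barrier in electronic energy above the separated molecules at ωB97M-V/def2-TZVP//B3LYP-D3(BJ)/def2-SVP in the gas phase lies 4.1 kcal/mol under the calculated value.

The zero-point term comes in next, and the saddle point then has a 21.1 kcal/mol barrier in electronic energy with zero-point energy above the separated molecules at ωB97M-V/def2-TZVP//B3LYP-D3(BJ)/def2-SVP in the gas phase. Enthalpy brings a 21.3 kcal/mol barrier in enthalpy above the separated molecules at ωB97M-V/def2-TZVP//B3LYP-D3(BJ)/def2-SVP in the gas phase.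

The free energy of activation is the Gibbs free energy of the saddle point minus that of the separated starting molecules, at a stated temperature and standard state. The harmonic treatment of the modes yields a 32.8 kcal/mol barrier in free energy (harmonic, 1 atm) above the separated molecules at ωB97M-V/def2-TZVP//B3LYP-D3(BJ)/def2-SVP in the gas phase. The treatment of low modes brings a 34.1 kcal/mol barrier in free energy (low modes after Grimme, 1 atm) above the separated molecules at ωB97M-V/def2-TZVP//B3LYP-D3(BJ)/def2-SVP in the gas phase. The standard state comes next. For the harmonic treatment, that change leads to a 30.9 kcal/mol barrier in free energy (harmonic, 1 M) above the separated molecules at ωB97M-V/def2-TZVP//B3LYP-D3(BJ)/def2-SVP in the gas phase. For the low modes, it leads to a 32.2 kcal/mol barrier in free energy (low modes after Grimme, 1 M) above the separated molecules at ωB97M-V/def2-TZVP//B3LYP-D3(BJ)/def2-SVP in the gas phase.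

What remains is where the step leads. The step has a -68.3 kcal/mol reaction energy in electronic energy between the separate, relaxed molecules of the two sides at ωB97M-V/def2-TZVP//B3LYP-D3(BJ)/def2-SVP in the gas phase. Concerning the energy between the two sides, the blind forecast of -55.0 kcal/mol for the reaction energy in electronic energy between the separate, relaxed molecules of the two sides at ωB97M-V/def2-TZVP//B3LYP-D3(BJ)/def2-SVP in the gas phase lies 13.3 kcal/mol over the calculated value. The path has a -76.9 kcal/mol reaction energy in electronic energy between the minima at the two ends of the path at ωB97M-V/def2-TZVP//B3LYP-D3(BJ)/def2-SVP in the gas phase. The path also has a -62.6 kcal/mol reaction energy in electronic energy between the minima at the two ends of the path at B3LYP-D3(BJ)/def2-SVP in the gas phase.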